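What does the barrier of this step come to in two kinds of calculation, and what should I allow for on a next step of its class?

Start from the drawing, with the groups on and next to the reacting atoms: `[H]/N=[CH:2]/[NH:1][C:8](NC)=[O:9]>>[H]/N=[CH:2]/[O:9]/[C:8](NC)=[N:1]/[H]`. On the left stands a urea: C8 carries the double bond to O9, a methylamino group and N1, and N1 carries one hydrogen and joins C8 to C2. C2 carries its own hydrogen and a double bond to a nitrogen that bears a hydrogen, an imine end on the urea. The bonds that change in this step: a carbon-oxygen bond forms, a carbon-nitrogen bond breaks, a carbon-nitrogen single bond becomes a double bond and a carbon-oxygen double bond becomes a single bond; the members of its class, steps that start from one molecule, drawn from two public data sets and recomputed here, share this pattern. The class takes in which changing bonds share an atom and leaves out all else in a structure; in size the members go up to 10 non-hydrogen atoms.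

On C2, the new bond O9-C2 forms and N1-C2 breaks. On C8, C8-N1 rises to a double bond and C8-O9 drops to a single bond. At the saddle point C2, N1, C8 and O9 make up a ring of four reacting atoms. The product carries an oxygen bridge between C2 and C8, and its C8 bears a new imine group, made with N1 and its hydrogen, beside the methylamino group. Reactant and product are isomers.

Gas phase, electronic energies, barriers from the minimum at the reactant end of the path; the geometries come from B3LYP-D3(BJ)/def2-SVP. At B3LYP/def2-SVP this step's barrier is 63.3 kcal/mol, at B3LYP-D3(BJ)/def2-SVP 63.6 kcal/mol: a move by +0.3 kcal/mol. That move has a median of +0.3 kcal/mol in its class (122 steps computed alike) and runs from -0.5 kcal/mol to +1.0 kcal/mol in eight of ten: this step lies inside that span. In the median the class hardly moves, by +0.3 kcal/mol: what matters is the allowance; the barrier at B3LYP-D3(BJ)/def2-SVP of a next step computed alike is estimated by its barrier at B3LYP/def2-SVP with the class's median added, give or take 0.8 kcal/mol: in the class itself that held for eight of ten or more of the steps. This step's own barriers, 63.3 kcal/mol at B3LYP/def2-SVP and 63.6 kcal/mol at B3LYP-D3(BJ)/def2-SVP, differ by 0.3 kcal/mol; the class's median added gives a sum of 63.6 kcal/mol, 0.0 kcal/mol away: within the allowance. The 122 steps counted include this step.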